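`Br[C:2]#[N+:9][O-:7].CC[CH:5]=[S:8]`

Bromine sits directly on C2, and C5 carries one hydrogen and an ethyl group, whose methylene end stands next to that carbon. Drawn out, the reaction is `Br[C:2]#[N+:9][O-:7].CC[CH:5]=[S:8]>>CC[C@H:5]1[O:7][N:9]=[C:2](Br)[S:8]1`. On the left is a nitrile oxide, a chain of three atoms: C2 is joined to N9 by a triple bond, N9 carries a formal plus charge, and O7 at the far end carries a formal minus charge. Its partner is a thioaldehyde, propanethial, with a double bond between C5 and S8. Two bonds form in this one step: C2-S8 ties the sulfur to the bromine-bearing carbon, and O7-C5 ties the oxygen to the ethyl-bearing carbon. In the same step, S8-C5 drops to a single bond and C2-N9 drops to a double bond. The product has a new ring of five atoms, in which C5 now bears O7 and S8 on one carbon and C2 now bears S8.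

Of this reaction's class 34 reactions are computed by us and summarised on a card (the numbers of one class's reactions, counted together); each is, as drawn, a 1,3-dipolar cycloaddition of a nitrile oxide to a thiocarbonyl group; all of them pair a nitrile oxide with thioformaldehyde, a thioaldehyde whose thioformyl group stands on a saturated carbon or an aromatic ring, or a thioketone; they have 5 to 10 non-hydrogen atoms in all. Energies are electronic energies at ωB97M-V/def2-TZVP//B3LYP-D3(BJ)/def2-SVP in the gas phase; a barrier counts from the separated molecules. The card's barriers: median 2.5 kcal/mol; eight in ten from 0.9 kcal/mol to 5.2 kcal/mol. The card's test on itself: each member is left out in turn and given the median of the others; the mean absolute error is 1.2 kcal/mol, and 79% of the estimates lie within two kcal/mol. For this reaction, left out of the count, the card says 2.6 kcal/mol. For this reaction the calculation gives a barrier of 2.1 kcal/mol. Of the card's barriers eight in ten fill a range, and this one lies inside it. The estimate stands 0.5 kcal/mol too high, which is smaller than the 1.2 kcal/mol that the card errs by on the mean. At the saddle point, C2-S8 measures 2.45 Å to 2.55 Å in eight of ten of the card's reactions, 2.49 Å by the card's estimate and 2.53 Å in the calculation; O7-C5 measures 2.28 Å to 2.46 Å in eight of ten of the card's reactions, 2.36 Å by the card's estimate and 2.43 Å in the calculation.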